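Groups first, straight off the drawing: `CC(C)(C)[C:4](=O)[O:2]/[C:1](C)=[CH:7]\[C:8](C(F)(F)F)=[O:5]>>CC(C)(C)[C:4](=O)[O:5]/[C:8](C(F)(F)F)=[CH:7]\[C:1](C)=[O:2]`. As drawn, from left to right, this step is a 1,5-shift of an acyl group between the two oxygens of an enol ester of a 1,3-dicarbonyl compound. On the left, C4 is the carbonyl carbon of the acyl group: it carries a tert-butyl group, a doubly bonded oxygen and a single bond to O2. O2 links C4 to C1. C1 bears a methyl group and is doubly bonded to C7. C7 carries one hydrogen, and its other neighbour is C8. C8 bears a trifluoromethyl group and is a ketone carbon, doubly bonded to O5. As drawn, O2 and C8 stand on the same side of the C7-C1 double bond. Read along the chain, the atoms run O2, C1, C7, C8, O5, with the acyl carbon C4 attached at the O2 end. The two ends of that chain differ: a methyl group at C1, a trifluoromethyl group at C8. The two sides of the arrow are therefore two different molecules.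

Now the changes. At C4, the O5-C4 bond forms and the O2-C4 bond breaks. C4 keeps its tert-butyl group and its carbonyl oxygen. The other four bonds are all in the chain. C1-O2 rises to a double bond, C7-C1 drops to a single bond, C8-C7 rises to a double bond, and O5-C8 drops to a single bond. The hydrogen stays on C7, the methyl group on C1, the trifluoromethyl group on C8. What is new in the product `C[C:1](=[O:2])/[CH:7]=[C:8](\[O:5][C:4](=O)C(C)(C)C)C(F)(F)F` is a methyl ketone at C1 and an ester oxygen O5 on C8, with O5 and C1 on the same side of the new C8-C7 double bond.

Counted from the reactant at its lowest located minimum; in this class one molecule passes through the saddle point; all at B3LYP-D3(BJ)/def2-SVP in the gas phase, the geometries and harmonic frequencies too. Zero-point energy is what a molecule's vibrations keep at absolute zero; a barrier takes in its change from starting point to saddle point. In electronic energy 12.2 kcal/mol, with zero-point energy 11.6 kcal/mol: this reaction's correction comes to -0.6 kcal/mol. Four in five of 213 counted reactions of the class show a correction from -0.9 kcal/mol to -0.3 kcal/mol, median -0.5 kcal/mol. A margin of 0.4 kcal/mol around the electronic barrier less 0.5 kcal/mol took in at least four in five of these reactions: keep it for a further reaction. Here: 11.7 kcal/mol with the median correction, 11.6 kcal/mol by the calculation: 0.1 kcal/mol apart, inside the margin.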